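What could the forecaster see, and what was hidden from it? It saw the two drawn structures, the list of bonds that change, and the question. It saw no energy, no distance and no bond order.

The structures themselves say a good deal. The reactant is `C/[C:5](=[CH:2]/O)[C:3](C)(N)[CH:1]=O` and the product is `C/[C:5]([CH:2](O)[CH:1]=O)=[C:3](/C)N`. In the reactant C3 is a saturated carbon that carries a methyl group, an amino group and the formyl carbon C1. C2 bears a hydroxyl group and is doubly bonded to C5, which links C2 to C3. In the product the formyl group stands on C2, and the drawn double bond lies between C3 and C5. The bond C3-C1 breaks, and C1-C2 forms. C3-C5 rises to a double bond, and C5-C2 drops to a single bond. The reacting atoms C1, C2, C5 and C3 make a ring of four atoms at the transition state.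

From this the forecaster reasoned that the hydroxyl group should make C2 able to attack C1 while the old bond to C3 stretches, but here it mistook C2 for the nucleophilic carbon, which in this enol is C5. It thought that the amino group would steady positive character arising at C3. The forecaster argued that a carbonyl carbon could bind partly to both ends, so that the bridge should cost less than that of a plain alkyl shift. It still expected the four-atom array to be demanding, and it expected the help from the two groups to be incomplete. On the look of the saddle point, the forecaster judged the two ends of the path to be close in stability, so it expected a central transition state with both changing bonds stretched by much the same amount. The breaking bond should be slightly the shorter of the two, the forecaster thought, because the amino group would delay the departure.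

What has to be known before anything else? Whether one saddle point links the two minima. The stationary point carries a single imaginary frequency of 656i cm-1, and the path runs in one stage.

How long is the new bond there? The optimised saddle point has a C1-C2 distance of 2.00 Å at the transition state. On this distance, the forecast of 2.15 Å for C1-C2 was 0.15 Å too long, which counts as a hit. The same bond ends with a C1-C2 distance of 1.52 Å at the product end of the path.

And the old bond? It starts from a C3-C1 distance of 1.52 Å at the reactant end of the path, and the saddle point shows a C3-C1 distance of 2.02 Å at the transition state. The forecast of 2.08 Å for C3-C1 was 0.06 Å too long, which counts as a hit.

Distances say where the atoms are; how much bonding is left is a separate question, and it needs a definition: the charges are IAO charges and the bond orders are of Wiberg's kind, in the IAO basis, at B3LYP-D3(BJ)/def2-SVP. With that fixed, the calculation finds a C1-C2 bond order of 0.44 at the transition state and a C3-C1 bond order of 0.42. Along the allylic backbone it has a C3-C5 bond order of 1.17 and a C5-C2 bond order of 1.15. As a measure of the way covered, C1-C2 has covered 44% of the way to its product bond order, and C3-C1 has covered 57% of the way to its product bond order. Over both bonds, the two forming and breaking bonds have made 50% of their change in bond order on average. As to where the saddle point lies on the path, the blind forecast that the transition state would be central holds: this is a central transition state.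

What remains is the height, and a height needs a convention: energies are given in electronic energy at ωB97M-V/def2-TZVP//B3LYP-D3(BJ)/def2-SVP in the gas phase, unless something else is named, and a barrier is counted from the minimum at the reactant end of the path. How do the two ends compare? The step comes with a reaction energy of -1.9 kcal/mol in electronic energy between the minima at the two ends of the path at ωB97M-V/def2-TZVP//B3LYP-D3(BJ)/def2-SVP in the gas phase. The climb to the four-atom ring comes out as a 55.9 kcal/mol barrier in electronic energy above the minimum at the reactant end of the path at ωB97M-V/def2-TZVP//B3LYP-D3(BJ)/def2-SVP in the gas phase. Against that value, the blind forecast of 36.0 kcal/mol for the barrier in electronic energy above the minimum at the reactant end of the path at ωB97M-V/def2-TZVP//B3LYP-D3(BJ)/def2-SVP in the gas phase was 19.9 kcal/mol too low.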